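Student: How close can one come to this acetyl shift on a cyclopropane by looking at the drawings alone, and what does the calculation say?

Let us begin with what the forecaster had on the desk. It had the reactant `C[C:7](=O)[C@H:9]1[CH2:5][C@H:4]1C` and the product `C[C:7](=O)[C@H:4](C)[CH:9]=[CH2:5]`, the bonds that change, and the method that was going to be used. It had no energy, no distance and no bond order. Everything it said had to come out of the two drawings.

The drawings themselves are quickly read. The reactant is a three-membered ring made of C9, C5 and C4. The acetyl carbon C7 sits on C9, and a methyl group sits on C4. In the product C7 is attached to C4. The C4-C7 bond forms, the C9-C7 bond breaks, and the ring bond C4-C5 breaks. C9-C5 rises to a double bond, and the chain ends in a terminal alkene.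

From there the forecaster reasoned toward a barrier. It pictured the acetyl carbon sliding across the ring while the ring opens. The forecaster thought that the transition state would have to pay for breaking a ring bond and the bond from the carbonyl carbon to the ring in one go. It expected only partial repayment from the new bond and from the opening of the small ring. The forecaster argued that the carbonyl group and the methyl group would soften the cost somewhat. Its number for the barrier was guessed on that balance.

For the geometry, the forecaster pictured C7 as a bridge between C9 and C4. Both bonds to C7 should then be stretched at the saddle point, and the forecaster expected the breaking one to be the shorter of the two. As to position along the path, the forecaster reasoned that the opening of the ring would keep the saddle point from being pushed toward the product side, and it expected a central arrangement.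

Now to the calculation, starting with the geometry. The reacting atoms form a ring of four atoms at the saddle point, and the optimised structure has C4-C7 measuring 1.64 Å at the transition state. On this distance, the forecast of 2.30 Å for C4-C7 came out 0.66 Å too long. For reference, the same bond ends as C4-C7 measuring 1.55 Å at the product end of the path. The bond that has to go starts as C9-C7 measuring 1.49 Å at the reactant end of the path, and the saddle point shows C9-C7 measuring 1.55 Å at the transition state. The forecast of 2.10 Å for C9-C7 came out 0.55 Å too long. The ring bond is the third one to look at: the computed structure has C4-C5 measuring 2.22 Å.

Lengths tell only part of how far each bond has come, and bond orders tell the rest. One convention is needed here: charges are IAO charges and bond orders are Wiberg bond orders in the IAO basis, at B3LYP-D3(BJ)/def2-SVP. For the new bond, C4-C7 has covered 76% of the way to its product bond order at the transition state. For the old bond to the acetyl carbon, C9-C7 has covered 19% of the way to its product bond order. For the ring bond, C4-C5 has covered 60% of the way to its product bond order. Over all of them, the three forming and breaking bonds have made 52% of their change in bond order on average. Regarding where the saddle point lies, the blind forecast that the transition state would be central holds: this is a central transition state.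

The motion at the saddle point belongs to a single imaginary frequency of 577i cm-1, and the path runs in one stage.

That leaves the energy. As a convention for it, the level is M06-2X/def2-TZVP//B3LYP-D3(BJ)/def2-SVP in the gas phase and the energies are given in electronic energy, unless something else is named; a barrier is counted from the minimum at the reactant end of the path. The two ends of the path are separated by a 2.1 kcal/mol reaction energy in electronic energy between the minima at the two ends of the path at M06-2X/def2-TZVP//B3LYP-D3(BJ)/def2-SVP in the gas phase. The climb to the saddle point comes out as a barrier of 83.4 kcal/mol in electronic energy above the minimum at the reactant end of the path at M06-2X/def2-TZVP//B3LYP-D3(BJ)/def2-SVP in the gas phase. In the matter of this height, the blind forecast of 48.0 kcal/mol for the barrier in electronic energy above the minimum at the reactant end of the path at M06-2X/def2-TZVP//B3LYP-D3(BJ)/def2-SVP in the gas phase came out 35.4 kcal/mol too low.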